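Start with what sits on the reacting atoms. In `Cl[C:3]#[N+:9][O-:8]` the carbon C3 carries a chlorine and is joined to N9, which bears the oxide oxygen O8. In `C=CCN1C(=O)[CH:4]=[CH:1]C1=O` the ring carbons C4 and C1 share a double bond, and each has an imide carbonyl group as its neighbour; the allyl group hangs on the ring nitrogen, away from the reacting atoms. To reach `C=CCN1C(=O)[C@H:4]2[C:3](Cl)=[N:9][O:8][C@H:1]2C1=O`, C3-C4 forms and O8-C1 forms, C3-N9 drops from a triple to a double bond, and C4-C1 drops to a single bond. At the transition state the reacting atoms make a ring of five atoms.

The forecaster reasoned that the two carbonyl groups make the ring alkene a willing taker of electrons from the chlorine-bearing partner. It reasoned that the chlorine is small and should leave the approach to C3 open. The forecaster thought that the ring alkene, already fixed in shape, would pay nothing for getting into position. For the reaction energy, the forecaster argued that trading two pi bonds for two sigma bonds and a new ring should release plenty of energy, and that the lost link between alkene and carbonyl groups would take a part of it back.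

Before any energy, the convention: the level is ωB97M-V/def2-TZVP//B3LYP-D3(BJ)/def2-SVP in the gas phase and the energies are given in electronic energy, unless something else is named; a barrier is counted from the separated molecules. For the climb to the saddle point the calculation gives a barrier of 5.4 kcal/mol in electronic energy above the separated molecules at ωB97M-V/def2-TZVP//B3LYP-D3(BJ)/def2-SVP in the gas phase. The blind forecast of 11.0 kcal/mol for the barrier in electronic energy above the separated molecules at ωB97M-V/def2-TZVP//B3LYP-D3(BJ)/def2-SVP in the gas phase came out 5.6 kcal/mol too high. On the product side it finds a reaction energy of -58.4 kcal/mol in electronic energy between the separate, relaxed molecules of the two sides at ωB97M-V/def2-TZVP//B3LYP-D3(BJ)/def2-SVP in the gas phase. As to that value, the blind forecast of -46.0 kcal/mol for the reaction energy in electronic energy between the separate, relaxed molecules of the two sides at ωB97M-V/def2-TZVP//B3LYP-D3(BJ)/def2-SVP in the gas phase came out 12.4 kcal/mol too high.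

The same saddle point can be quoted in other kinds of energy. With vibrations at rest included, one gets a barrier of 6.2 kcal/mol in electronic energy with zero-point energy above the separated molecules at ωB97M-V/def2-TZVP//B3LYP-D3(BJ)/def2-SVP in the gas phase. Next comes a barrier of 5.3 kcal/mol in enthalpy above the separated molecules at ωB97M-V/def2-TZVP//B3LYP-D3(BJ)/def2-SVP in the gas phase. The free energy of activation is the difference in free energy between the transition state and the starting molecules, the quantity that enters the rate. Here it comes out as a barrier of 19.3 kcal/mol in free energy (harmonic, 1 atm) above the separated molecules at ωB97M-V/def2-TZVP//B3LYP-D3(BJ)/def2-SVP in the gas phase. Treating the soft vibrations differently leaves a barrier of 18.9 kcal/mol in free energy (low modes after Grimme, 1 atm) above the separated molecules at ωB97M-V/def2-TZVP//B3LYP-D3(BJ)/def2-SVP in the gas phase. Changing the standard state as well yields a barrier of 17.0 kcal/mol in free energy (low modes after Grimme, 1 M) above the separated molecules at ωB97M-V/def2-TZVP//B3LYP-D3(BJ)/def2-SVP in the gas phase.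

Then the method, on unchanged geometries: the barrier in electronic energy above the separated molecules in the gas phase, always with the saddle point and the minima on both sides as optimised at B3LYP-D3(BJ)/def2-SVP, comes to -0.1 kcal/mol at B3LYP-D3(BJ)/def2-SVP, -1.5 kcal/mol at B3LYP-D3(BJ)/6-31G(d), 5.5 kcal/mol at M06-2X/6-311+G(d,p), 4.7 kcal/mol at ωB97X-D/def2-SVP and 5.4 kcal/mol at ωB97M-V/def2-TZVP.

Finally the surroundings. Going from the gas phase to the SMD (solvation model based on density) continuum model of acetonitrile at B3LYP-D3(BJ)/def2-SVP, in electronic energy, raises the barrier, counted from the separated molecules, by 1.1 kcal/mol. Going from the gas phase to the SMD (solvation model based on density) continuum model of toluene at B3LYP-D3(BJ)/def2-SVP, in electronic energy, raises the barrier, counted from the separated molecules, by 1.3 kcal/mol.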